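How do I read this step from its structures, and how high is its barrier?

Start with what sits at the reacting carbons in each molecule as drawn. One molecule, `O=c1o[cH:4][cH:9][cH:5][cH:2]1`, is a six-membered ring of five carbons and one oxygen, with a carbonyl group on a carbon next to that ring oxygen. C4 is bonded directly to the ring oxygen, and C2 is bonded directly to the carbonyl carbon. C9 and C5 lie between them, and each of these four carbons carries one hydrogen. The other molecule, `O=[N+]([O-])c1ccc([C:6]#[CH:1])cc1`, is an alkyne: C6 carries a benzene ring with a nitro group para to the alkyne, and C1 carries one hydrogen. The reaction as drawn is `O=c1o[cH:4][cH:9][cH:5][cH:2]1.O=[N+]([O-])c1ccc([C:6]#[CH:1])cc1>>O=C1O[C@H:4]2[CH:9]=[CH:5][C@@H:2]1[C:6](c1ccc([N+](=O)[O-])cc1)=[CH:1]2`. As drawn, from left to right, this step is a Diels-Alder reaction of a 2-pyrone with an alkyne.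

Now take the bonds one at a time. Two new bonds form. C2-C6 joins the ring carbon beside the carbonyl group to the alkyne carbon that bears the benzene ring. C4-C1 joins the ring carbon beside the ring oxygen to the alkyne carbon that bears hydrogen. Written with localized bonds, the starting ring has double bonds at C9-C4 and C2-C5 and a single bond at C5-C9. In the same step, C9-C4 and C2-C5 each drop to a single bond, and C5-C9 rises to a double bond. C6-C1 goes from a triple bond to a double bond. The ring oxygen and the carbonyl carbon keep their bonds as drawn. The product is bicyclic: C4 and C2 are now bridgeheads, each bearing one hydrogen, linked by three two-atom bridges, namely the ester unit, C5-C9 and C6-C1.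

Electronic energies in the gas phase, barriers from the separated molecules; both levels on geometries from B3LYP-D3(BJ)/def2-SVP. 17.2 kcal/mol at B3LYP-D3(BJ)/def2-SVP, 20.4 kcal/mol at B3LYP-D3(BJ)/def2-TZVP: this step's barrier moves by +3.2 kcal/mol between the two. For that change the class's median is +3.7 kcal/mol over 77 steps computed alike; eight of ten lie between +3.1 kcal/mol and +4.6 kcal/mol; this step lies inside that span. In eight of ten or more of these steps the class's median, added to the barrier at B3LYP-D3(BJ)/def2-SVP, gave the barrier at B3LYP-D3(BJ)/def2-TZVP to within 0.9 kcal/mol: on a next step of the class computed alike allow for that much. On this step itself 17.2 kcal/mol with the median added gives 20.9 kcal/mol, 0.5 kcal/mol from the 20.4 kcal/mol at B3LYP-D3(BJ)/def2-TZVP: within that allowance; with nothing added the two barriers lie 3.2 kcal/mol apart; this step is itself among the 77 steps counted.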